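`CC(=O)[C@H:8](C)[CH2:1][O:2][CH:4]=[O:7]`

Question: how far along its path does the saddle point of this step lie, and where does that place the step among the others of its class?

The ring of atoms in which the bonds change has six members at the saddle point, C8, C1, O2, C4, O7 and H8, and it belongs to this reaction as drawn: `CC(=O)[C@H:8](C)[CH2:1][O:2][CH:4]=[O:7]>>CC(=O)[C:8](C)=[CH2:1].[O:2]=[CH:4][OH:7]`.

As drawn, from left to right, this step is an ester pyrolysis (syn elimination of an acid from a carboxylic or carbonic ester).

The reactant, `CC(=O)[C@H](C)COC=O`, is a formate ester whose alcohol part carries a ketone. The products are `C=C(C)C(C)=O`, an unsaturated ketone with a methylene end, and `O=CO`, formic acid.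

Now the reacting atoms and what they bear. C1 is a methylene carbon, bonded to the ester oxygen O2 and to C8. C8 is a stereocentre as drawn and bears four different groups: H8, a methyl group, an acetyl group and C1. The ketone carbonyl therefore stands next to C8, the carbon that gives up H8. O2 links C1 to the formyl carbon C4, which carries one hydrogen of its own. O7 is the carbonyl oxygen of that formyl group, and it is the atom that takes up H8.

The changes can be read off the two sides of the reaction. The hydrogen H8 passes from C8 to O7: the H8-O7 bond forms and the H8-C8 bond breaks. The C1-O2 bond breaks as well, and this parts the ester into its two products. C8-C1 rises to a double bond. O2-C4 rises to a double bond, and C4-O7 drops to a single bond, so the carbon-oxygen double bond of the formyl group passes from O7 to O2. No bond of the methyl or the acetyl group changes. C4 keeps its hydrogen and stays bonded to both oxygens, and it ends as the carbon of the acid, with O7 as the oxygen that bears H8. C8 is a stereocentre no longer in the product: it bears the methyl group, the acetyl group and the doubly bonded C1, so the ketone carbonyl stands directly on the new double bond. C1 ends as the methylene end of that double bond, with its two hydrogens in place.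

Counted from the minimum at the reactant end of the path, the energies are electronic, at B3LYP-D3(BJ)/def2-SVP in the gas phase; how far a bond has come is measured by the share made of its change in Wiberg bond order from end to end of the path. The barrier comes to 41.6 kcal/mol, the reaction energy to +3.3 kcal/mol. The saddle point in numbers: H8-O7 1.20 Å (bond order 0.46), H8-C8 1.43 Å (bond order 0.35) and C1-O2 1.82 Å (bond order 0.50). On the mean the three forming and breaking bonds have come 57% of their way at the saddle point; the 208 steps of its class computed alike show a median of 53%, eight of ten between 50% and 55%: this step lies over the upper end of that span. Up to a reaction energy of +8.8 kcal/mol, their median, these steps make up the less uphill half, with saddle points at a median of 52%; the other half at 53%: within a point of each other: in this class the two halves do not part; this step is of the less uphill half. Its class beside two others computed alike, in the order of their median reaction energies; each gives that median and the median of how far the bonds have come at the saddle points: an allylboration of an aldehyde, 88 steps: -35.9 kcal/mol, 38%; a [2+2] cycloaddition of a ketene with a carbonyl compound to a beta-lactone, 376 steps: -30.4 kcal/mol, 34%; this step's class, 208 steps: +8.8 kcal/mol, 53%. Within 3 points of the median of this step's class: there lie eight of ten or more of its steps, and so much a next step of the class has to allow for.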